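`C[C:9]1=[C:2](c2ccccc2F)[CH2:3][N:7]=[N:6][CH2:4]1`

What becomes of C3-N7 and C4-N6 in `C[C:9]1=[C:2](c2ccccc2F)[CH2:3][N:7]=[N:6][CH2:4]1>>C[C:9]([C:2](c1ccccc1F)=[CH2:3])=[CH2:4].[N:7]#[N:6]`?

As drawn, from left to right, this step is a retro-Diels-Alder loss of dinitrogen from a 3,6-dihydropyridazine to a diene.

C3-N7 and C4-N6 both break, and no bond forms between atoms that were unbonded.

What does the starting molecule look like? It holds a ring of six atoms. N6 and N7 are joined by a double bond; N7 is bonded to C3 and N6 to C4. C3 is bonded to C2 and C4 to C9, and a double bond joins C2 and C9.

What stands on these atoms? C2 bears an ortho-fluorophenyl group and C9 a methyl group. C3 and C4 each carry two hydrogens, and N6 and N7 carry none.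

What do the two products look like? N6-N7 rises to a triple bond in dinitrogen. The other product is an open-chain diene: C3-C2 rises to a double bond, C9-C4 rises to a double bond, and C2-C9 drops to a single bond.

As its zero a barrier has the reactant at its lowest located minimum; barriers are told in electronic energy, at B3LYP-D3(BJ)/def2-SVP; no structure was relaxed in a solvent model: each such model acts on the gas-phase geometries as they are. In the gas phase this step's barrier is 11.6 kcal/mol; in a conductor-like polarizable continuum model of acetonitrile it is 13.7 kcal/mol, and the shift is +2.1 kcal/mol. Looking at all 345 counted steps of this class, the shifts centre on a median of +1.9 kcal/mol, with eight of ten inside +0.8 kcal/mol to +2.3 kcal/mol; this step belongs to those counted and lies within that span. Turning to a further step of this class, the barrier in the gas phase plus 1.9 kcal/mol serves as the estimate of the one in the conductor-like model of acetonitrile; the margin that goes with the estimate is 1.1 kcal/mol (so far does the span reach from its median); no error of a continuum model is in that margin, only the spread of the shift; the margin of this class is larger than half of its median shift (1.1 kcal/mol against 1.9 kcal/mol): in eight of ten counted steps the barrier shifts the same way, by +0.8 kcal/mol at one end and +2.3 kcal/mol at the other. Carried out on this step, the rule gives 11.6 kcal/mol plus 1.9 kcal/mol, that is 13.5 kcal/mol, while the conductor-like model of acetonitrile gives 13.7 kcal/mol; the gap, 0.2 kcal/mol, lies inside the margin; the barrier in the gas phase, left as it is, lies 2.1 kcal/mol from the value computed in the conductor-like model of acetonitrile.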